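`C/[CH:7]=[CH:8]/CO.Clc1ccc([C:1](=[O:3])[O:10][OH:9])cc1>>C[C@@H:7]1[C@@H:8](CO)[O:9]1.Clc1ccc([C:1]([OH:3])=[O:10])cc1`

`C/[CH:7]=[CH:8]/CO.CC(C)[C:1](=[O:3])[O:10][OH:9]>>C[C@H:7]1[C@H:8](CO)[O:9]1.CC(C)[C:1]([OH:3])=[O:10]`

Each of the two reactions drawn here, read from left to right, is an epoxidation of an alkene by a peracid (the Prilezhaev reaction).

The single change between the two structures is the group bonded to C1 of the peracid: a 4-chlorophenyl ring in the 4-chlorophenyl member, an isopropyl group in the isopropyl member. C1 also carries the carbonyl oxygen O3 and the peroxy oxygen O10; O10 is bonded to O9, and O9 bears H9. Both members share one alkene, a four-carbon alcohol with a double bond between C7 and C8, a methyl group on C7 and a hydroxymethyl group on C8, these two groups trans as drawn. In both reactions, C7-O9 and C8-O9 form, and C7-C8 drops to a single bond. O9-O10 breaks, which detaches O9 from the peracid. O9-H9 breaks and H9-O3 forms, which places H9 on O3. C1-O3 drops to a single bond, and O10-C1 rises to a double bond. C1 keeps its three neighbours, and the changed group therefore stands directly on an atom whose two bonds to oxygen change order, two bonds away from O9. One product is an epoxide, a three-membered ring of two carbons and one oxygen, and it is the same compound by constitution in both members. The other product is a carboxylic acid that keeps each member's group on C1.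

A gap is called only where it is larger than 1.0 kcal/mol; both members' barriers are counted from the separated molecules; both kinds of energy rest on the geometries computed at B3LYP-D3(BJ)/def2-SVP, and the harmonic frequencies are computed there too; the numbers compared are barriers at B3LYP-D3(BJ)/def2-SVP in the gas phase; for the free energies every molecule counts as an ideal gas at 1 atm and 298.15 K; at the saddle point the two molecules move as one: of two molecules' translation and rotation only one molecule's is left, and the free energy counts that loss where the electronic energy does not. For the 4-chlorophenyl member the barrier in electronic energy is 5.7 kcal/mol, for the isopropyl member it is 6.6 kcal/mol: the two lie 0.9 kcal/mol apart, too close to call. The barriers in free energy are 17.1 kcal/mol for the 4-chlorophenyl member and 18.2 kcal/mol for the isopropyl member: the two lie 1.1 kcal/mol apart, and the 4-chlorophenyl member has the lower barrier. Between electronic energy and free energy the two barriers move by +11.4 kcal/mol (the 4-chlorophenyl member) and +11.6 kcal/mol (the isopropyl member); taken as the isopropyl member's barrier less the 4-chlorophenyl member's, the gap is +0.9 kcal/mol in electronic energy and +1.1 kcal/mol in free energy, a move of 0.2 kcal/mol. Among 551 counted pairs that 404 reactions of the class form, the median size of a barrier's move is 10.9 kcal/mol, that of a gap's move 0.3 kcal/mol; 0.8 kcal/mol or less is the move of eight gaps in ten; 390 of the pairs have a gap that is called in electronic energy: in free energy the order is kept in 361 of these, turned round in none and too close to call in 29; the count takes in this pair too. Turning to a further pair of the class, the gap in free energy is estimated as the gap in electronic energy, plus or minus 0.8 kcal/mol in eight cases of ten; against a gap's 0.3 kcal/mol, a barrier's own median move is 10.9 kcal/mol: twice as much or more; the 0.8 kcal/mol comes from the spread of the gaps' moves and says nothing of the error of the harmonic treatment. Worked on this pair: a move of 0.2 kcal/mol, within the allowance of 0.8 kcal/mol; in electronic energy the two are too close to call; in free energy the 4-chlorophenyl member has the lower barrier.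

How often such an estimate holds was counted on some computed cases of the class; for further cases it may hold less often.

B3LYP-D3(BJ)/def2-SVP puts the electronic barriers too low. On the same geometries ωB97M-V/def2-TZVP gives electronic barriers of 17.7 kcal/mol for the 4-chlorophenyl member and 19.5 kcal/mol for the isopropyl member, though it may overshoot there.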